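`F[C:5]1=[CH:1][CH:7]=[CH:8][C@H:6]1[SiH3:3]>>F[C:5]1([SiH3:3])[CH:1]=[CH:7][CH:8]=[CH:6]1`

`COC(=O)[C:5]1=[CH:1][CH:7]=[CH:8][C@H:6]1[SiH3:3]>>COC(=O)[C:5]1([SiH3:3])[CH:1]=[CH:7][CH:8]=[CH:6]1`

The pair shown is made of two reactions of a single class: from left to right as drawn, a [1,5]-sigmatropic shift of a silyl group around a cyclopentadiene ring each time.

The fluoro member and the methoxycarbonyl member are both built on a five-membered carbon ring that bears a silyl group, and the same atom labels serve both drawings. The left-hand side of the fluoro member is that ring with the silyl group on C6, which also carries a hydrogen, and the fluoro group on C5. The left-hand side of the methoxycarbonyl member is the same ring with a methoxycarbonyl group on C5 in place of the fluoro group. On the right-hand side of each reaction, C5 carries the silyl group as well as its fluoro or methoxycarbonyl group, and C6 carries a hydrogen alone. The new bond on the right-hand side is Si3-C5, and the bond that is gone is Si3-C6. Within the ring, C5-C1 and C7-C8 each drop to a single bond, while C1-C7 and C6-C8 each rise to a double bond. The one changed group stands on C5 on both sides of the reaction. C5 is itself an atom whose bonds change, and it is bonded to C6, the other carbon that changes its bond to silicon.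

What is compared throughout is the electronic reaction energy at B3LYP-D3(BJ)/def2-SVP; either member's reaction energy is a difference between the reactant and the product, each at its lowest located minimum: right-hand side less left-hand side; structures are not part of the comparison: reactants and products are the gas-phase ones in both media; a difference of 1.0 kcal/mol or less is too close to call; above that, the lower reaction energy is the more negative or less positive one.

For the reaction energy in the gas phase the calculation returns 9.3 kcal/mol for the fluoro member and 6.6 kcal/mol for the methoxycarbonyl member; the two differ by 2.7 kcal/mol, with the methoxycarbonyl member the lower.

In a conductor-like polarizable continuum model of acetonitrile, 9.1 kcal/mol is computed as the reaction energy of the fluoro member, 6.8 kcal/mol as that of the methoxycarbonyl member; the methoxycarbonyl member's reaction energy is the lower of the two, by 2.3 kcal/mol.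

On paper, the methoxycarbonyl member's reaction forwards and the fluoro member's backwards add up to an exchange, whose energy is the methoxycarbonyl member's reaction energy less the fluoro member's.

From the gas phase to the conductor-like model of acetonitrile, -0.2 kcal/mol is the shift of the fluoro member's reaction energy and +0.2 kcal/mol that of the methoxycarbonyl member's: the difference goes from -2.7 kcal/mol to -2.3 kcal/mol, a change of 0.4 kcal/mol.

Within the class (127 counted pairs from 106 reactions), a reaction energy shifts by 0.2 kcal/mol in the median, a difference by 0.4 kcal/mol (sizes only); eight in ten differences change by 0.6 kcal/mol at most; a lower member can be named in the gas phase in 108 pairs: in the conductor-like model of acetonitrile the same member is lower in 104, the other in none, and the call is too close in 4; this pair is part of that count.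

Given a further pair from this class, the difference in the conductor-like model of acetonitrile can be put equal to the one in the gas phase, a rule that is off by 0.6 kcal/mol or less eight times out of ten; of the 108 ranked pairs the ranking survives in 104; in this class one reaction energy alone shifts no more than a difference changes: 0.2 kcal/mol against 0.4 kcal/mol in the median; what is measured is the change of medium, not the error of the continuum model.

In this pair the difference changes by 0.4 kcal/mol, within the rule's 0.6 kcal/mol; and the methoxycarbonyl member keeps the lower reaction energy from the gas phase to the conductor-like model of acetonitrile.

How often such an estimate holds was counted on some computed cases of the class; for further cases it may hold less often.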